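On seeing `C(NCc1ccccc1)(=O)c1c2c(n(CC(C)C)c[n:6]c2oc1C)=O.[CH3:4][Br:3]>>c1cc(CNC(c2c(C)oc3c2c(n(c[n+:6]3[CH3:4])CC(C)C)=O)=O)ccc1.[Br-:3]`, the forecaster pictured the lone pair of N6 attacking C4 from the back and pushing out bromide.

The drawing shows a substitution of halide by a pyridine-type nitrogen.

In the substrate N6 carries no substituent, and the other ring nitrogen carries an isobutyl group. In the bromomethane C4 bears three hydrogens and Br3. In the products N6 bears the methyl group and a formal positive charge, and Br3 stands alone as bromide. One bond forms, N6-C4, and one breaks, C4-Br3.

The forecaster reasoned that two neutral partners would become a separated charge pair. It argued that only their mutual attraction and the polarizability of the large substrate would offer help. N6 was thought to be a weaker nucleophile than the nitrogen of simple pyridine, because the forecaster judged the ring to be electron-poor and the lactam carbonyl to pull density away. The forecaster thought the furan oxygen could give back some density, so N6 should keep some of its reactivity. A methyl group should be an undemanding target for N6. The forecaster expected a barrier a little above that of an ordinary pyridine with this electrophile. At the saddle point the forecaster expected C4-Br3 to be clearly stretched and N6-C4 to be fairly short.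

Now to the calculation, and to how high the climb is.

The energies and structures rest on a neural network potential named OrbMol v2. Barriers start from the complex of both partners, in gas-phase electronic energy, if nothing else is said.

The step has to clear a 37.7 kcal/mol barrier. The blind guess of 30.0 kcal/mol for the barrier ended up 7.7 kcal/mol too low. The path was followed from one initial conformer.

The geometry comes next, and the saddle point has an angle N6-C4-Br3 of 177° in the transition structure. The carbon-bromine side shows a C4-Br3 separation of 1.94 Å at the start of the path and C4-Br3 measuring 2.54 Å in the transition state. The guess of 2.50 Å for C4-Br3 was 0.04 Å too short.

Bond orders (Wiberg) and charges were computed with GFN2-xTB. C4 carries a bond order of 0.52 for C4-Br3 at the saddle and a bond order of 0.41 for N6-C4.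

Turning to the nitrogen side, the computed structures have N6-C4 measuring 1.47 Å at the path's product end, against N6-C4 measuring 1.86 Å at the transition state. The guess of 1.98 Å for N6-C4 was 0.12 Å too long. The potential approximates ωB97M-V/def2-TZVPD.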